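The question: for the step `Fc1cc[n:6][c:4]([N:7]=[N+:3]=[N-:2])c1>>Fc1cc[n:6]2[n:2][n:3][n:7][c:4]2c1`, how high is the barrier and where along the path does the saddle point lie?

The forecaster saw only the structures, the bonds that change, the level and the medium; it saw no number of the calculation. As drawn, from left to right, this step is an azide-tetrazole ring closure.

Read from the drawing, the reactant is a six-membered pyridine ring with fluorine on the carbon para to N6 and an azide chain on C4, the carbon next to N6. The chain runs from C4 through N7 and N3 to N2, with a formal positive charge on N3 and a formal negative charge on N2. In the product, N2 is bonded to N6, and the atoms N6, N2, N3, N7 and C4 make a five-membered ring that shares N6 and C4 with the six-membered ring. N6-N2 is therefore the one bond that forms, and no bond is drawn as breaking.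

The forecaster pictured N6 attacking N2 with its in-plane lone pair. The forecaster reasoned that the two atoms would already stand close once the azide pointed toward N6. The forecaster argued that a closure within one molecule would incur little translational cost. The barrier should then be mainly the cost of bending the azide and of reorganising the pi system of the ring. The forecaster thought that this pi system would be partly disrupted in the bicyclic product. The forecaster judged that the fluorine should raise the barrier slightly through inductive withdrawal from N6, and that its lone-pair donation would partly compensate. From these costs the forecaster inferred a value for the barrier in free energy. The forecaster assumed a step close to thermoneutral. That balance should place the transition state centrally on the path, and the forecaster expected the N6-N2 distance there to lie midway between the reactant contact and the product bond.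

Now the calculation. Energies are given in free energy (low modes after Grimme, 1 M) at ωB97M-V/def2-TZVP//B3LYP-D3(BJ)/def2-SVP in the gas phase, unless something else is named, and a barrier is counted from the minimum at the reactant end of the path. The path runs in one stage, and its transition state has a single imaginary frequency of 279i cm-1.

The medium can be settled first. Going from the gas phase to a conductor-like polarizable continuum model of acetonitrile at B3LYP-D3(BJ)/def2-SVP, in electronic energy, lowers the barrier, counted from the reactant at its lowest located minimum, by 1.5 kcal/mol. Going from the gas phase to the SMD (solvation model based on density) continuum model of acetonitrile at B3LYP-D3(BJ)/def2-SVP, in electronic energy, lowers the barrier, counted from the reactant at its lowest located minimum, by 2.3 kcal/mol. Going from the gas phase to a conductor-like polarizable continuum model of toluene at B3LYP-D3(BJ)/def2-SVP, in electronic energy, moves the barrier, counted from the reactant at its lowest located minimum, by 0.7 kcal/mol, which counts as about the same. Going from the gas phase to the SMD (solvation model based on density) continuum model of toluene at B3LYP-D3(BJ)/def2-SVP, in electronic energy, lowers the barrier, counted from the reactant at its lowest located minimum, by 1.4 kcal/mol.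

How high is the saddle point itself? With the saddle point and the minima on both sides kept as optimised at B3LYP-D3(BJ)/def2-SVP, the barrier in free energy (low modes after Grimme, 1 M) above the minimum at the reactant end of the path in the gas phase comes to 21.2 kcal/mol at B3LYP-D3(BJ)/def2-SVP, 19.0 kcal/mol at B3LYP/6-31G(d), 23.2 kcal/mol at M06-2X/6-311+G(d,p), 20.5 kcal/mol at PBE0-D3(BJ)/def2-TZVP and 20.6 kcal/mol at ωB97M-V/def2-TZVP. The blind forecast of 22.0 kcal/mol for the barrier in free energy (low modes after Grimme, 1 M) above the minimum at the reactant end of the path at ωB97M-V/def2-TZVP//B3LYP-D3(BJ)/def2-SVP in the gas phase was 1.4 kcal/mol too high, which counts as a hit. The step as a whole comes with a reaction energy of -0.9 kcal/mol in free energy (low modes after Grimme, 1 M) between the minima at the two ends of the path at ωB97M-V/def2-TZVP//B3LYP-D3(BJ)/def2-SVP in the gas phase.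

Next is the geometry of the closure. The new ring closes with an N6-N2 distance of 1.36 Å at the product end of the path, and the approach passes through an N6-N2 distance of 1.97 Å at the transition state. For the forming bond, the forecast of 2.10 Å for N6-N2 was 0.13 Å too long, which counts as a hit.

Turning to the electrons, bond orders are Wiberg bond orders in the IAO basis and charges are IAO charges, at B3LYP-D3(BJ)/def2-SVP. The ring nitrogen carries a charge of -0.32 e on N6 at the reactant end of the path beside a charge of -0.19 e on N6 at the transition state. The azide end carries a charge of -0.12 e on N2 at the reactant end of the path beside a charge of -0.07 e on N2 at the transition state. The reacting atoms show a bond order of 0.45 for N6-N2, a bond order of 1.19 for C4-N7 and a bond order of 2.09 for N3-N2. N6-N2 has covered 38% of the way to its product bond order. As to the position of the saddle point along the path, the blind forecast that the transition state would be central does not hold: the saddle point is early.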